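Two bonds have to break in `CO[C:9]1=[C:1](C)[N:5](c2ccccc2)[C:6](=[O:7])[C:3]1=[O:10]>>CO[C:9](/[C:1](C)=[N:5]/c1ccccc1)=[C:3]=[O:10].[C-:6]#[O+:7]`: N5-C6 and C6-C3. Nothing has to form between separate atoms, so I count two breaks and no new bond. The step drawn here, read from left to right, is a loss of carbon monoxide from a pyrrole-2,3-dione to an imidoylketene.

I read the left side now. Its core is a ring of five atoms, and a phenyl group hangs on the ring nitrogen. Going round, I meet N5, C6, C3, C9 and C1, and C1 is bonded back to N5. C6 carries O7 as a carbonyl oxygen. C3 carries O10 the same way. So C6 and C3 are neighbouring carbonyl carbons. C9 carries the methoxy group and C1 the methyl group. C9 and C1 share the ring double bond.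

Now I take C6 and O7 out of the ring. The two bonds that tie C6 to the ring are exactly the two that break. So C6 leaves with O7 as carbon monoxide, C6-O7 rises to a triple bond, and the ring is open. What stays is one open chain: N5, C1, C9, C3, O10. In that chain N5-C1 rises to a double bond. C9-C1 drops to a single bond. C3-C9 rises to a double bond. So C3 ends up with two double bonds, one to C9 and one to O10. The phenyl, methyl and methoxy groups keep their places on N5, C1 and C9.

The drawing ends there. For energies and distances I turn to the calculation. The level is B3LYP-D3(BJ)/def2-SVP in the gas phase and the energies are given in electronic energy, unless something else is named; a barrier is counted from the minimum at the reactant end of the path. By bond order is meant the Wiberg bond order in the IAO basis, by charge the IAO charge.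

I keep my eyes on C6 and its bonds to N5 and C3. 49% into the stretch of the path in which the bonds change, the electronic energy at B3LYP-D3(BJ)/def2-SVP in the gas phase stands at 45.5 kcal/mol above the minimum at the reactant end of the path; N5-C6 is 2.04 Å long (bond order 0.37), C6-C3 is 2.12 Å long (0.38).

Where does the transition state lie? The transition state comes at 65% of the stretch of the path in which the bonds change. How far have the bond changes come there? Judged by how far the bond changes have come at the transition state, 79% on average (under 40% early, over 60% late), the transition state is late; the per cent of the stretch says where it lies on the way, which is another measure. How high is the barrier on this path? I get a 47.1 kcal/mol barrier in electronic energy above the minimum at the reactant end of the path at B3LYP-D3(BJ)/def2-SVP in the gas phase. Beside it stands a 44.6 kcal/mol barrier in electronic energy above the minimum at the reactant end of the path at ωB97M-V/def2-TZVP//B3LYP-D3(BJ)/def2-SVP in the gas phase. Along the path the bonds change in one stage.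

I return to C6 and its bonds to N5 and C3. 98% into the stretch of the path in which the bonds change, the electronic energy at B3LYP-D3(BJ)/def2-SVP in the gas phase stands at 44.7 kcal/mol above the minimum at the reactant end of the path; N5-C6 is 2.56 Å long (bond order 0.10), C6-C3 is 2.78 Å long (0.04). At 98% of that stretch the path is not yet at its end: the energy there lies 5.0 kcal/mol above the minimum at the product end of the path. The calculation gives a reaction energy of 39.7 kcal/mol in electronic energy between the minima at the two ends of the path at B3LYP-D3(BJ)/def2-SVP in the gas phase. With the geometries unchanged, a better level, ωB97M-V/def2-TZVP, gives this step a reaction energy of +31.4 kcal/mol.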